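`C/[N:9]=[CH:3]/C.[H]/N=[CH:5]\[NH:7]O`

What sits at the reacting atoms as drawn? One molecule has a double bond between C3 and N9, with a methyl group and a hydrogen on C3 and a methyl group on N9. In the other, C5 carries a hydrogen and a double bond to a nitrogen with its own hydrogen, and C5 is joined to N7, which bears a hydrogen and a hydroxy group: `C/[N:9]=[CH:3]/C.[H]/N=[CH:5]\[NH:7]O>>[H]/N=[CH:5]\[CH:3](C)[N:9](C)[NH:7]O`.

The steps of one class all share one pattern of changing bonds between the same elements; in this step a carbon-carbon bond forms, a nitrogen-nitrogen bond forms, a carbon-nitrogen bond breaks and a carbon-nitrogen double bond becomes a single bond; the members are steps that start from two molecules, taken from a public data set and computed anew. For the class it counts which bonds change and which of them share an atom, nothing else in the molecules; no member has more than 10 non-hydrogen atoms.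

Which bonds change between which atoms? In the second molecule N7-C5 breaks. C3-C5 forms, N9-N7 forms, and C3-N9 drops to a single bond.

What do the reacting atoms make up at the saddle point? There C3, N9, N7 and C5 form a ring of four atoms.

What is new in the product? The two new bonds link C5, C3, N9 and N7 in an open chain. C3 now bears C5, N9, its methyl group and its hydrogen. N9 bears C3, N7 and its methyl group. C5 bears C3 in place of N7, and N7 bears N9 in place of C5.

One level throughout, B3LYP-D3(BJ)/def2-SVP, gas phase, geometries and harmonic frequencies included; in this class two molecules meet at the saddle point; each barrier is taken from the separated molecules. The zero-point energy is the vibrational energy left at absolute zero; the saddle point's share less the starting point's is added to the electronic barrier. This step's barrier is 75.2 kcal/mol in electronic energy and 75.6 kcal/mol with zero-point energy: a correction of +0.4 kcal/mol. Counted over 44 of the class's steps, the correction has a median of +0.7 kcal/mol; the middle four fifths reach from 0.0 kcal/mol to +1.3 kcal/mol; the step told here lies inside that range. An estimate for a further step of the class: its electronic barrier and 0.7 kcal/mol on top, give or take 0.7 kcal/mol; at least four counted steps in five bear that out. Tried on this step: 75.2 kcal/mol and 0.7 kcal/mol add up to 75.9 kcal/mol; the calculation gives 75.6 kcal/mol: 0.3 kcal/mol off, inside the margin. This step's electronic barrier is better taken from ωB97M-V/def2-TZVP, which on the same geometries gives 85.2 kcal/mol.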